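I look at the substrate and the bromoethane: `C(C)(C)c1ccc2n(CC(C)C)c(=O)c([c:7]([O-:9])c2c1)C(C)C.C[CH2:6][Br:5]>>c12ccc(C(C)C)cc1[c:7]([O:9][CH2:6]C)c(c(n2CC(C)C)=O)C(C)C.[Br-:5]`. On seeing these structures the forecaster pictured O9 attacking C6 from the rear and expelling bromide. It reasoned that the charge on O9 would spread into the ring carbonyl oxygen and, mistakenly, into the fused benzene ring, which is only cross-conjugated with the enolate. The forecaster concluded that the anion would be much less basic than a simple alkoxide. It argued that this would raise the barrier well above that of a localised oxyanion. It reasoned that the isopropyl group next to C7 and the peri hydrogen should flank O9 and hamper the approach. The methyl group on C6 should add its own penalty. It thought both effects would push the barrier up. Against this the forecaster expected the large polarisable framework to stabilise the diffuse charge at the transition state. Bromide should help as a good leaving group. The forecaster reasoned that a stabilised anion would make the reaction less exothermic than a hard alkoxide would. It judged that the transition state should then be fairly central or slightly late in O9-C6 and C6-Br5.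

Now I read the drawing for myself. O9 stands on C7 and carries the formal negative charge. Br5 stands on C6, the methylene carbon of the ethyl group. O9-C6 forms and C6-Br5 breaks. I commit to that and turn to the calculation.

The change drawn is an SN2 attack on an alkyl halide by an aryloxide. The geometries and energies stem from OrbMol v2, a neural network potential. The measure is gas-phase electronic energy, from the two partners' complex, unless noted.

What is the barrier? The calculation returns a barrier of 18.3 kcal/mol. The blind forecast of 18.0 kcal/mol for the barrier ended up 0.3 kcal/mol too low. A single initial conformer lies behind the barrier.

I fix that number and look at the saddle point. The charges and the Wiberg bond orders are those of GFN2-xTB. The saddle point carries an O9-C6 bond order of 0.32 in the transition structure and a C6-Br5 bond order of 0.50. Beside them stands a C7-O9 bond order of 1.32. Now the charge. The substrate has given up charge at the transition state, and the bromoethane has taken up charge at the saddle point. At C6 the arrangement shows an angle O9-C6-Br5 of 167° in the transition structure.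

Now the lengths. For the bond to bromine, the computation yields a C6-Br5 separation of 1.97 Å in the path's first minimum and a C6-Br5 distance of 2.48 Å in the transition state. The forecast of 2.40 Å for C6-Br5 was 0.08 Å too short. For the bond to oxygen, the optimised structures have an O9-C6 distance of 1.46 Å at the end of the path and an O9-C6 distance of 2.03 Å at the transition state. The guess of 1.98 Å for O9-C6 came out 0.05 Å too short. The potential imitates ωB97M-V/def2-TZVPD.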